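Look at the drawing before you look at any energy. In the dienophile, `O=C1C=CC(=O)[C:3](Cl)=[CH:2]1`, the carbon C3 carries a chlorine atom and C2 carries a hydrogen atom. Each of these two carbons is also bonded to a carbonyl carbon of the ring. Now take the diene of the methyl member, `[CH2:7]=[CH:4][C:6](=[CH2:8])C`. C7 and C8 are its two methylene ends, C4 carries a hydrogen atom, and C6 carries the group that changes from member to member. Where does that group sit relative to the reacting atoms? It sits on C6 itself, an atom directly bonded to C8 and separated from C7 by C4. You will notice that the dienophile is the same molecule in all five members, and every change of group happens on the diene.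

What do the members share? Write out the reaction for the methyl member: `C[C:6]([CH:4]=[CH2:7])=[CH2:8].O=C1C=CC(=O)[CH:2]=[C:3]1Cl>>C[C:6]1=[CH:4][CH2:7][C@@H:2]2C(=O)C=CC(=O)[C@:3]2(Cl)[CH2:8]1`. C7-C2 forms. C8-C3 forms. These two new bonds join the ends of the diene to the dienophile, and the six atoms C7, C4, C6, C8, C3 and C2 make up the ring at the transition state in every member. Now go through the remaining bonds as drawn. C7-C4 drops to a single bond. C6-C8 drops to a single bond. C2-C3 drops to a single bond. C4-C6 rises to a double bond. In the product, then, the group on C6 stands on a double bond of the new ring, C3 keeps its chlorine atom, and the two rings share C2 and C3.

What differs? You can sort the five groups by the atom that touches C6. The methyl member and the trifluoromethyl member, `[CH2:7]=[CH:4][C:6](=[CH2:8])C(F)(F)F`, put a carbon atom there. That carbon atom carries three hydrogen atoms in one and three fluorine atoms in the other. The chloro member, `[CH2:7]=[CH:4][C:6](=[CH2:8])Cl`, the fluoro member, `[CH2:7]=[CH:4][C:6](=[CH2:8])F`, and the bromo member, `[CH2:7]=[CH:4][C:6](=[CH2:8])Br`, put a halogen atom straight onto C6, and within this set the element alone changes.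

That leaves several questions open, and I put them to you plainly. How high is the barrier of each member? Does the energy of the whole reaction change from member to member? And what do you find at the saddle point itself, in the two new distances and in the charge on C8?

One convention comes in here: what follows is electronic energy at ωB97M-V/def2-TZVP on geometries from B3LYP-D3(BJ)/def2-SVP in the gas phase wherever nothing else is named, with each barrier counted from the separated molecules. Each member's transition state is the exo one; the endo paths are not compared here.

Let us take the members in pairs, one from each set. How do the methyl member and the chloro member compare? The barrier in electronic energy above the separated molecules at ωB97M-V/def2-TZVP//B3LYP-D3(BJ)/def2-SVP in the gas phase for the methyl member, 17.2 kcal/mol, and that for the chloro member, 18.2 kcal/mol, are about the same. Now pair the other two, the trifluoromethyl member and the fluoro member: the barrier in electronic energy above the separated molecules at ωB97M-V/def2-TZVP//B3LYP-D3(BJ)/def2-SVP in the gas phase for the trifluoromethyl member, 17.1 kcal/mol, is lower than that for the fluoro member, 18.6 kcal/mol. The bromo member remains, and the calculation gives it a barrier for the bromo member of 18.1 kcal/mol in electronic energy above the separated molecules at ωB97M-V/def2-TZVP//B3LYP-D3(BJ)/def2-SVP in the gas phase. Across the five you have a range of 1.5 kcal/mol between the lowest and the highest value of the barrier in electronic energy above the separated molecules at ωB97M-V/def2-TZVP//B3LYP-D3(BJ)/def2-SVP in the gas phase in the series.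

Next, one other quantity: the reaction energy. Begin with the set that has carbon on C6. The methyl member has a reaction energy of -47.0 kcal/mol in electronic energy between the separate, relaxed molecules of the two sides at ωB97M-V/def2-TZVP//B3LYP-D3(BJ)/def2-SVP in the gas phase for the methyl member. Its partner in that set, the trifluoromethyl member, comes in with a reaction energy of -47.9 kcal/mol in electronic energy between the separate, relaxed molecules of the two sides at ωB97M-V/def2-TZVP//B3LYP-D3(BJ)/def2-SVP in the gas phase for the trifluoromethyl member. Over in the halogen set, you find a reaction energy of -46.1 kcal/mol in electronic energy between the separate, relaxed molecules of the two sides at ωB97M-V/def2-TZVP//B3LYP-D3(BJ)/def2-SVP in the gas phase for the chloro member. The fluoro member carries a reaction energy of -45.2 kcal/mol in electronic energy between the separate, relaxed molecules of the two sides at ωB97M-V/def2-TZVP//B3LYP-D3(BJ)/def2-SVP in the gas phase for the fluoro member. For the bromo member the figure is a reaction energy of -46.2 kcal/mol in electronic energy between the separate, relaxed molecules of the two sides at ωB97M-V/def2-TZVP//B3LYP-D3(BJ)/def2-SVP in the gas phase for the bromo member.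

Now go to the saddle point. You need one definition for what comes next: charges are IAO charges and bond orders are Wiberg bond orders in the IAO basis, at B3LYP-D3(BJ)/def2-SVP. How far has the reaction come when it crosses the saddle point? The transition state is early in all five members. And how do the two new distances compare within each member? Stay with the two sets. For the pair with carbon on C6, C8-C3 at the transition state of the methyl member, 2.33 Å, is longer than C7-C2, 2.19 Å, and C8-C3 at the transition state of the trifluoromethyl member, 2.33 Å, is longer than C7-C2, 2.17 Å. In the halogen set, C7-C2 at the transition state of the chloro member, 2.19 Å, is shorter than C8-C3, 2.30 Å, and C7-C2 at the transition state of the fluoro member, 2.17 Å, is shorter than C8-C3, 2.30 Å. The bromo member completes the set: C8-C3 at the transition state of the bromo member, 2.31 Å, is longer than C7-C2, 2.18 Å.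

One quantity remains. Go back to the drawing: the group that varies is bonded to C6, and C6 is bonded to C8, a methylene end that takes up a new bond. What charge does that atom carry in each member at the saddle point? In rising order of the charge on C8 at the transition state: the fluoro member, -0.29 e; the chloro member, -0.26 e, and the bromo member, -0.25 e, and the methyl member, -0.25 e, and the trifluoromethyl member, -0.24 e, about the same.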